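`C=CC[N+:5](=[CH2:9])[O-:7].COC[C:6]#[CH:3]`

One swap: the group on N5. In one structure it is allyl, `C=CC[N+](=C)[O-]`, and in the other cyclopropyl, `C=[N+]([O-])C1CC1`. The partner is `C#CCOC` both times. Labelled, the allyl case runs `C=CC[N+:5](=[CH2:9])[O-:7].COC[C:6]#[CH:3]>>C=CC[N:5]1[CH2:9][C:6](COC)=[CH:3][O:7]1`, and the cyclopropyl case has the same labels.

What changes at the reacting atoms, from the drawings: C9-C6 and O7-C3 are the two new bonds, and they close a ring of five atoms containing N5. C9-N5 drops to a single bond. C6-C3 goes from triple to double as drawn. N5 carries the formal plus charge in both reactants, O7 the formal minus, and both are neutral in the product. The allyl double bond and the cyclopropyl ring come through untouched as drawn.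

So where does the varied group sit? On N5, an atom that takes no new bond and stays bonded to C9 and O7. That puts the group next to the atoms that do take new bonds, on neither of those atoms directly.

Open questions: what does the swap do to the barrier? Does it touch one new bond and spare the other?

Barriers are counted from the separated molecules; unless something else is named they are given in electronic energy, in the gas phase, at ωB97M-V/def2-TZVP//B3LYP-D3(BJ)/def2-SVP. Going from the cyclopropyl member to the allyl member lowers the barrier in electronic energy above the separated molecules at ωB97M-V/def2-TZVP//B3LYP-D3(BJ)/def2-SVP in the gas phase by 2.8 kcal/mol, from 13.6 kcal/mol to 10.8 kcal/mol.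

On to the two transition states. By bond order is meant the Wiberg bond order in the IAO basis, by charge the IAO charge, at B3LYP-D3(BJ)/def2-SVP. C9 is bonded to N5, so C9-C6 comes up for a look. O7 is bonded to N5 as well, so O7-C3 comes up beside it. How long is each of these bonds in the two members, and what charges sit on C9, O7, C6 and C3? The two members are about the same in the C9-C6 distance, the O7-C3 distance, the charge on C9, the charge on O7, the charge on C6 and the charge on C3, all at the transition state.

How far has each new bond come in the allyl structure? At the transition state of the allyl member, C9-C6 and O7-C3 are about equally far along. And where along the path do the two saddle points sit? The transition state is early in both members.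

Now the far end of the step, the ring product with N5 still carrying its group. The reaction energy in electronic energy between the separate, relaxed molecules of the two sides at ωB97M-V/def2-TZVP//B3LYP-D3(BJ)/def2-SVP in the gas phase for the cyclopropyl member, -51.9 kcal/mol, and that for the allyl member, -52.9 kcal/mol, are about the same.

One closing look at the two barriers, using the geometry calculations: the barrier in electronic energy above the separated molecules at B3LYP-D3(BJ)/def2-SVP in the gas phase for the allyl member, 5.4 kcal/mol, is lower than that for the cyclopropyl member, 8.7 kcal/mol.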